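`C[C:4](=[O:7])/[C:8](O)=[C:1](\C)N`

Read off the drawing, C4 carries a methyl group and a carbonyl oxygen, O7, the next carbon, C8, carries a hydroxyl group, and C1 carries a methyl group and an amino group: `C[C:4](=[O:7])/[C:8](O)=[C:1](\C)N>>C[C:4]12[O:7][C:8]1(O)[C:1]2(C)N`. In this step, as in every member of its class, a carbon-carbon bond forms, a carbon-oxygen bond forms, a carbon-carbon double bond becomes a single bond and a carbon-oxygen double bond becomes a single bond; the members are steps that start from one molecule, all from a public data set and recomputed here. The sorting looks at the changing bonds and at which of them share an atom, at nothing beyond in the molecule; the members hold up to 9 non-hydrogen atoms.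

The reactant is an open chain with no ring in it. C4 is a ketone carbon, doubly bonded to O7 and singly bonded to C8, and C8 is doubly bonded to C1. The hydroxyl group and the amino group sit at opposite ends of that carbon-carbon double bond. Two bonds form. C4-C1 is a new bond from the ketone carbon to the end of the double bond that carries the methyl and amino groups. C8-O7 is a new bond from the ketone oxygen to the end that carries the hydroxyl group. C8-C1 drops to a single bond, and C4-O7 drops to a single bond. At the saddle point the reacting atoms C4, O7, C8 and C1 form a ring of four atoms. The product has two new three-membered rings, one of the carbons C4, C8 and C1 and one of C4, O7 and C8, and the two rings share C4 and C8. O7 now bridges C4 and C8, and C4, C8 and C1 each bear four non-hydrogen neighbours.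

The geometries come from B3LYP-D3(BJ)/def2-SVP; the barriers, electronic energies in the gas phase, count from the minimum at the reactant end of the path. This step's barrier is 93.1 kcal/mol at M06-2X/def2-TZVP and 91.1 kcal/mol at ωB97M-V/def2-TZVP: it moves by -2.0 kcal/mol. The 118 steps of its class computed alike show -1.8 kcal/mol in the median for that change, eight of ten between -2.7 kcal/mol and -0.7 kcal/mol: this step lies inside that span. Take the barrier at M06-2X/def2-TZVP of a next step computed alike and add the median of its class; the barrier at ωB97M-V/def2-TZVP should lie within 1.1 kcal/mol of that: of the steps counted, eight of ten or more bear that out. If nothing is added, this step's barrier at M06-2X/def2-TZVP is 2.0 kcal/mol off the one at ωB97M-V/def2-TZVP; the sum with the median, 91.3 kcal/mol, is 0.2 kcal/mol off, within the allowance. The 118 steps counted include this step.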